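`[H]/[N:8]=[CH:3]/C.C=[CH:4][C:1](C)(O)[OH:9]`

Groups at the reacting atoms, straight from the drawing: the imine carbon C3 carries a methyl group and one hydrogen, and N8 carries one hydrogen; on the other molecule, C1 carries a methyl group, two hydroxyl groups and a vinyl group attached through C4. The step as drawn: `[H]/[N:8]=[CH:3]/C.C=[CH:4][C:1](C)(O)[OH:9]>>C[C:1](O)=[O:9].C=[CH:4][CH:3](C)[NH2:8]`. Its class: steps of two public data sets, computed anew, in which bonds between the same elements form, break and change their order in the same pattern.

The imine `[H]/[N:8]=[CH:3]/C` is ethanimine, with its carbon-nitrogen double bond between C3 and N8. The other reactant, `C=[CH:4][C:1](C)(O)[OH:9]`, is a geminal diol: C1 has four substituents and no hydrogen, O9 is one of its two hydroxyl oxygens, and H9 is the hydrogen on O9. C4 carries one hydrogen and is double-bonded to a methylene end. Both molecules are neutral as drawn.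

Two bonds form: C4-C3, between the vinyl carbon and the imine carbon, and H9-N8, between the hydroxyl hydrogen and the imine nitrogen. Two bonds break: C1-C4 and O9-H9. C1-O9 rises to a double bond, and C3-N8 drops to a single bond. All six changes belong to the same step. At the saddle point, the reacting atoms C1, C4, C3, N8, H9 and O9 form a ring of six atoms.

One product is acetic acid, `C[C:1](=[O:9])O`, in which C1 now bears the double-bonded O9 and keeps its methyl group and second hydroxyl group. The other is a primary amine, `C=[CH:4][CH:3](C)[NH2:8]`, in which C3 now bears the vinyl group through the new C4-C3 bond, and N8 bears two hydrogens.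

Electronic energies in the gas phase, barriers from the separated molecules; both levels on geometries from B3LYP-D3(BJ)/def2-SVP. This step's barrier reads 44.0 kcal/mol at B3LYP/def2-SVP and 36.2 kcal/mol at B3LYP-D3(BJ)/def2-SVP, a move by -7.8 kcal/mol. Eight of ten of the 130 steps of its class computed alike show a move between -8.1 kcal/mol and -5.5 kcal/mol, with a median of -6.7 kcal/mol: this step lies inside that span. What to allow for on a next step of this class computed alike: 1.4 kcal/mol around the barrier at B3LYP/def2-SVP with the class's median added, as in eight of ten or more of these steps. On this step itself 44.0 kcal/mol with the median added gives 37.3 kcal/mol, 1.1 kcal/mol from the 36.2 kcal/mol at B3LYP-D3(BJ)/def2-SVP: within that allowance; taken as it is, the barrier at B3LYP/def2-SVP misses that at B3LYP-D3(BJ)/def2-SVP by 7.8 kcal/mol; this step is itself among the 130 steps counted.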